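How far does the barrier of this step depend on the level of calculation, and what should I allow for on the next step of its kind?

Start with the groups at the reacting atoms as drawn in `C=[C:5](C)[C:3](=O)O.C[NH:7]C>>C[N:7](C)[C:3](=O)O.C=[CH:5]C`: C3 is the carbon of a carboxylic acid group, C5 carries a methyl group and a double bond to a methylene end, and N7 carries two methyl groups and H7. The bonds that change in this step: a carbon-hydrogen bond forms, a carbon-nitrogen bond forms, a carbon-carbon bond breaks and a hydrogen-nitrogen bond breaks; the members of its class, steps that start from two molecules, drawn from a public data set and recomputed here, share this pattern. Membership goes by the changing bonds and by which of them share an atom, not by what else the molecules bear; the largest member has 10 non-hydrogen atoms.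

The two molecules are methacrylic acid, with C3 bonded directly to C5, and dimethylamine, a secondary amine with H7 as the one hydrogen on its nitrogen. C3-C5 breaks and N7-C3 forms, which moves the acid group from C5 to N7. N7-H7 breaks and H7-C5 forms, which moves H7 from N7 to C5. At the saddle point the reacting atoms C3, C5, N7 and H7 form a ring of four atoms. The products are dimethylcarbamic acid, `C[N:7](C)[C:3](=O)O`, where N7 now bears the acid group, and propene, `C=[CH:5]C`, where C5 now bears the former H7.

Electronic energies in the gas phase, barriers from the separated molecules; both levels on geometries from B3LYP-D3(BJ)/def2-SVP. 66.2 kcal/mol at M06-2X/def2-TZVP, 67.0 kcal/mol at ωB97M-V/def2-TZVP: this step's barrier moves by +0.8 kcal/mol between the two. Among the 90 steps of its class computed alike the median move is +0.6 kcal/mol; between +0.1 kcal/mol and +1.1 kcal/mol lie eight of ten: this step lies inside that span. For a next step of this class computed alike, add the class's median to its barrier at M06-2X/def2-TZVP and allow 0.5 kcal/mol either way for the barrier at ωB97M-V/def2-TZVP: it held in eight of ten or more of these steps. Taken as it is, this step's barrier at M06-2X/def2-TZVP misses the one at ωB97M-V/def2-TZVP by 0.8 kcal/mol; adding the median gives 66.8 kcal/mol and leaves 0.2 kcal/mol: within the allowance. This step is one of the 90 steps counted.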